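Read the drawing for what sits where: `CS(=O)(=O)[C:9]([CH:5]=[CH2:2])=[CH2:1].Fc1cc(F)cc([CH:6]=[O:4])c1>>CS(=O)(=O)[C:9]1=[CH:5][CH2:2][O:4][C@H:6](c2cc(F)cc(F)c2)[CH2:1]1`. On the diene, C9 carries the methylsulfonyl group. C9 is joined to the methylene end C1 and to C5, and C5 is joined to the methylene end C2. On the aldehyde, C6 carries the difluorophenyl ring and is double-bonded to O4. The new bonds C1-C6 and C2-O4 close a six-membered ring. C9-C5 rises to a double bond, while C1-C9, C5-C2 and C6-O4 each drop to a single bond. As drawn, from left to right, this step is a hetero-Diels-Alder reaction of a diene with a heterodienophile.

The forecaster reasoned that the sulfonyl group would pull density out of the diene. The forecaster judged that the two fluorines would leave the carbonyl poorer still. The forecaster concluded that neither normal nor inverse electron demand would be well served and that an aldehyde with no Lewis acid on its oxygen should be sluggish. For the overall change, the forecaster reasoned that two pi bonds would be traded for a carbon-carbon and a carbon-oxygen sigma bond. The forecaster thought the strong carbonyl pi bond would keep the step only moderately downhill.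

Here the level is ωB97M-V/def2-TZVP//B3LYP-D3(BJ)/def2-SVP in the gas phase, energies are told in electronic energy and a barrier is measured from the separated molecules, save where something else is named. The transition state is endo, and its reacting atoms form a ring of six. The climb to that saddle point comes out as a 22.1 kcal/mol barrier above the separated molecules, in electronic energy at ωB97M-V/def2-TZVP//B3LYP-D3(BJ)/def2-SVP in the gas phase. On the height of that climb, the blind forecast of 28.0 kcal/mol for the barrier in electronic energy above the separated molecules at ωB97M-V/def2-TZVP//B3LYP-D3(BJ)/def2-SVP in the gas phase was 5.9 kcal/mol too high.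

Now the kind of energy can change while the saddle point stays put. With zero-point energy included, the step shows a 23.6 kcal/mol barrier above the separated molecules, in electronic energy with zero-point energy at ωB97M-V/def2-TZVP//B3LYP-D3(BJ)/def2-SVP in the gas phase. The enthalpy of activation is the heat content of the saddle point minus that of the starting molecules, with zero-point and thermal motion included. That quantity appears here as a 22.9 kcal/mol barrier above the separated molecules, in enthalpy at ωB97M-V/def2-TZVP//B3LYP-D3(BJ)/def2-SVP in the gas phase. Free energy comes next, as a 37.4 kcal/mol barrier above the separated molecules, in free energy (harmonic, 1 atm) at ωB97M-V/def2-TZVP//B3LYP-D3(BJ)/def2-SVP in the gas phase. Treating the low modes after Grimme yields a 38.7 kcal/mol barrier above the separated molecules, in free energy (low modes after Grimme, 1 atm) at ωB97M-V/def2-TZVP//B3LYP-D3(BJ)/def2-SVP in the gas phase. A change of standard state on the harmonic treatment yields a 35.5 kcal/mol barrier above the separated molecules, in free energy (harmonic, 1 M) at ωB97M-V/def2-TZVP//B3LYP-D3(BJ)/def2-SVP in the gas phase. The same change with the Grimme treatment yields a 36.8 kcal/mol barrier above the separated molecules, in free energy (low modes after Grimme, 1 M) at ωB97M-V/def2-TZVP//B3LYP-D3(BJ)/def2-SVP in the gas phase.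

Now for the method. Level after level on the same structures (the saddle point and the minima on both sides, from B3LYP-D3(BJ)/def2-SVP), the barrier in electronic energy above the separated molecules in the gas phase reads 14.9 kcal/mol at B3LYP-D3(BJ)/def2-SVP, 28.7 kcal/mol at B3LYP/6-31G(d), 18.4 kcal/mol at M06-2X/6-31G(d), 13.3 kcal/mol at PBE0-D3(BJ)/def2-SVP and 22.1 kcal/mol at ωB97M-V/def2-TZVP. Taking the method of the geometries as the reference, in electronic energy in the gas phase, the change from B3LYP-D3(BJ)/def2-SVP to B3LYP/6-31G(d)//B3LYP-D3(BJ)/def2-SVP raises the barrier, counted from the separated molecules, by 13.8 kcal/mol. Next, in electronic energy in the gas phase, the change from B3LYP-D3(BJ)/def2-SVP to M06-2X/6-31G(d)//B3LYP-D3(BJ)/def2-SVP raises the barrier, counted from the separated molecules, by 3.5 kcal/mol. Then, in electronic energy in the gas phase, the change from B3LYP-D3(BJ)/def2-SVP to PBE0-D3(BJ)/def2-SVP//B3LYP-D3(BJ)/def2-SVP lowers the barrier, counted from the separated molecules, by 1.6 kcal/mol.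

Now to where the step leads. The path closes with a reaction energy of -22.8 kcal/mol between the minima at the two ends of the path, in electronic energy at ωB97M-V/def2-TZVP//B3LYP-D3(BJ)/def2-SVP in the gas phase. The geometry method records a reaction energy of -18.4 kcal/mol between the minima at the two ends of the path, in electronic energy at B3LYP-D3(BJ)/def2-SVP in the gas phase. The two sides also show a reaction energy of -29.1 kcal/mol between the separate, relaxed molecules of the two sides, in electronic energy at ωB97M-V/def2-TZVP//B3LYP-D3(BJ)/def2-SVP in the gas phase. The blind forecast of -18.0 kcal/mol for the reaction energy in electronic energy between the separate, relaxed molecules of the two sides at ωB97M-V/def2-TZVP//B3LYP-D3(BJ)/def2-SVP in the gas phase was 11.1 kcal/mol too high.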